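The forecaster saw the drawn structures, the list of bonds that change, and the level and medium of the calculation; it saw no energy, no length and no bond order. The reactant `C[N:9]([CH3:2])[CH2:8][N:7](C)O` carries two nitrogen atoms on one methylene carbon, C8. N7 bears a hydroxy group and a methyl group, and N9 bears two methyl groups, one of them C2. In the step, written `C[N:7](O)[CH2:8][N:9](C)[CH3:2]>>C[N:9]=[CH2:8].C[N:7](O)[CH3:2]`, C2-N7 forms, C2-N9 breaks and C8-N7 breaks, and two molecules result, `[CH2:8]=[N:9]C` and `C[N:7]([CH3:2])O`. The reacting atoms C2, N9, C8 and N7 form a ring of four atoms at the transition state.

The forecaster reasoned that a methyl group passing between two nitrogen atoms would want them in line on opposite sides of the carbon. It reasoned that a ring this small would force the angle at C2 away from that arrangement, so the barrier should be very high. The forecaster argued that the lone pair on N7 and the departure of N9 into a double bond to C8 would keep the barrier under the worst cases. The methyl carbon was expected to lie about midway between the two nitrogen atoms. The forecaster thought that C8-N7 would be substantially stretched but still incompletely broken, since it should have to open for the double bond to form. The transition state was expected to be central on the path.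

The geometry of the optimised saddle point comes before any energy. On the side of the forming bond it has C2-N7 at 2.00 Å at the transition state, against C2-N7 at 1.45 Å at the product end of the path. For this distance, the blind forecast of 2.05 Å for C2-N7 at the transition state is 0.05 Å longer than the calculated value and counts as a hit. The methyl carbon's old partner is also in view: C2-N7 at the transition state, 2.00 Å, is shorter than C2-N9, 2.27 Å. The other breaking bond starts with C8-N7 at 1.46 Å at the reactant end of the path, and the saddle point shows C8-N7 at 1.50 Å at the transition state. The forecast of 1.95 Å for C8-N7 is 0.45 Å longer than the calculated value.

How far each bond has come is a matter of bond orders, and here the charges are IAO charges and the bond orders are of Wiberg's kind, in the IAO basis, at B3LYP-D3(BJ)/def2-SVP. In these terms C2-N7 has made 44% of its change in bond order at the transition state, and C2-N9 has made 60% of its change in bond order. For the bond from the methylene carbon to the hydroxylamine nitrogen, C8-N7 has made 10% of its change in bond order. The bond that is to become the double bond shows a bond order of 1.14 for C8-N9. Over the set, the three forming and breaking bonds have made 38% of their change in bond order on average. As to where the saddle point lies on the path, the blind forecast that the transition state would be central does not hold: this is an early transition state.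

The height of the saddle point remains, and a convention is needed for it: barriers are counted from the minimum at the reactant end of the path; unless something else is named they are given in electronic energy, in the gas phase, at M06-2X/def2-TZVP//B3LYP-D3(BJ)/def2-SVP. For the step as a whole the calculation has a reaction energy of 15.4 kcal/mol in electronic energy between the minima at the two ends of the path at M06-2X/def2-TZVP//B3LYP-D3(BJ)/def2-SVP in the gas phase. Two other functionals were applied, yielding an 85.3 kcal/mol barrier in electronic energy above the minimum at the reactant end of the path at B3LYP-D3(BJ)/def2-SVP in the gas phase. The second of them yields an 88.9 kcal/mol barrier in electronic energy above the minimum at the reactant end of the path at ωB97M-V/def2-TZVP//B3LYP-D3(BJ)/def2-SVP in the gas phase. At the reference level the calculation finds a 90.1 kcal/mol barrier in electronic energy above the minimum at the reactant end of the path at M06-2X/def2-TZVP//B3LYP-D3(BJ)/def2-SVP in the gas phase. Against that number, the blind forecast of 48.0 kcal/mol for the barrier in electronic energy above the minimum at the reactant end of the path at M06-2X/def2-TZVP//B3LYP-D3(BJ)/def2-SVP in the gas phase lies 42.1 kcal/mol under the calculated value.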